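`C[Si](C)(C)C[C:1]1=[CH:5][C@H:8](C)[O:3]1>>C[Si](C)(C)C[C:1](/[CH:5]=[CH:8]/C)=[O:3]`

`CC(C)(C)O[C:1]1=[CH:5][C@H:8](C)[O:3]1>>CC(C)(C)O[C:1](/[CH:5]=[CH:8]/C)=[O:3]`

Taken from left to right as drawn, each of the two reactions is a four-electron ring opening of a 2H-oxete.

Same core in both: the left-hand side is a four-membered ring with one oxygen, one carbon-carbon double bond and a methyl on its saturated carbon. Round that ring: C1 is double-bonded to C5, C5 is joined to C8, C8 carries the methyl, and O3 closes the ring between C8 and C1. The right-hand side of both is an open chain: O3 is now a carbonyl oxygen on C1, and C1, C5 and C8 form a chain with the double bond drawn trans. For both reactions, the O3-C8 bond breaks. O3-C1 rises to a double bond, C5-C8 rises to a double bond, and C1-C5 drops to a single bond. The stereocentre at C8 is gone on the right-hand side.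

The one change between members is the group on C1. The (trimethylsilyl)methyl member has a methylene carbon bonded to C1, with the silicon one atom further off. The tert-butoxy member has an oxygen bonded to C1, with the tert-butyl carbon one atom further off. On each side, the group sits directly on C1, an atom whose bonds change: a ring carbon on the left-hand side, the carbonyl carbon on the right-hand side.

The same structures, those optimised at B3LYP-D3(BJ)/def2-SVP, are used at both levels; gas phase and electronic energy are common to the four reaction energies; lower means further towards the negative; at 1.0 kcal/mol or less apart, two reaction energies are too close to call; for both members the reaction energy is taken between the reactant and the product, each at its lowest located minimum, right-hand side less left-hand side.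

The (trimethylsilyl)methyl member has a reaction energy of -27.5 kcal/mol at B3LYP/def2-SVP, the tert-butoxy member one of -42.0 kcal/mol; the two differ by 14.5 kcal/mol, with the tert-butoxy member the lower.

At B3LYP-D3(BJ)/def2-SVP, -28.2 kcal/mol is computed as the reaction energy of the (trimethylsilyl)methyl member, -41.9 kcal/mol as that of the tert-butoxy member: a difference of 13.7 kcal/mol, and the tert-butoxy member lies lower.

Subtracting the (trimethylsilyl)methyl member's reaction energy from the tert-butoxy member's gives the energy of a formal exchange: the tert-butoxy member's reaction forwards, the (trimethylsilyl)methyl member's backwards.

Between B3LYP/def2-SVP and B3LYP-D3(BJ)/def2-SVP the shifts in reaction energy are -0.7 kcal/mol for the (trimethylsilyl)methyl member, +0.1 kcal/mol for the tert-butoxy member; that takes the difference from -14.5 kcal/mol to -13.7 kcal/mol: a change of 0.8 kcal/mol.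

The count for this class covers 367 pairs built from 263 reactions: a reaction energy shifts by 0.6 kcal/mol in the median, a difference by 0.3 kcal/mol (sizes only); eight in ten differences change by 0.6 kcal/mol at most; 309 pairs can be ranked at B3LYP/def2-SVP, and at B3LYP-D3(BJ)/def2-SVP the ranking is unchanged in 296, reversed in none and lost, as too close, in 13; this pair is one of the pairs counted for the class.

Looking ahead to the next pair of this class, the difference at B3LYP-D3(BJ)/def2-SVP can be put equal to the one at B3LYP/def2-SVP, a rule that is off by 0.6 kcal/mol or less eight times out of ten; in 296 of the 309 ranked pairs the lower member stays the same; single reaction energies are shifted at least twice as much, 0.6 kcal/mol against 0.3 kcal/mol in the median; whether either level is right in itself, these counts do not say.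

This pair: a change of 0.8 kcal/mol in the difference, outside the 0.6 kcal/mol that covers eight pairs in ten; the ranking is the same both times: the tert-butoxy member lies lower at B3LYP/def2-SVP and at B3LYP-D3(BJ)/def2-SVP.

How often such an estimate holds was counted on some computed cases of the class; for further cases it may hold less often.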